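`[RhH2+:5]<-1<-2(<-[CH:6](c3cccc4c3ccc(c4)CC3N[S@](ON=3)=O)=[CH2:3]1)(<-[OH]C)<-[P:2](C)(C)CCC[P:4]2(C)C`

Let us begin with what stays put on both sides of the step: the naphthalene frame, the ring on its methylene tether with sulfur, oxygen and both nitrogens in it, the methyl groups on P2 and P4, and the other hydride on Rh5. We put the whole step on the board: `[RhH2+:5]<-1<-2(<-[CH:6](c3cccc4c3ccc(c4)CC3N[S@](ON=3)=O)=[CH2:3]1)(<-[OH]C)<-[P:2](C)(C)CCC[P:4]2(C)C>>[RhH+:5]<-1(<-[OH]C)([C@H:6](c2c3c(ccc2)cc(CC2=NO[S@@](N2)=O)cc3)[CH3:3])<-[P:2](C)(CCC[P:4]1(C)C)C` An arrow in the drawing shows a ligand atom that lends electrons to the metal, and neighbouring carbons with arrows are held side-on as one unit. Reading round the metal, in the starting complex Rh5 bears bis(dimethylphosphino)propane and methanol. The system is a cation with one charge, computed without a counterion. We then look at the alkene: C6-C3 sits side-on at Rh5, with the naphthalene on C6 and C3 bare at the end of the chain. At the start the alkene is already lined up with the bond from Rh5 to H5. The drawing shows an insertion of an alkene into one rhodium-hydrogen bond of a cationic dihydride. C3-H5 forms while Rh5-H5 and Rh5-C3 turn into an agostic contact. A neural network potential named OrbMol v2 gave both energies and geometries.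

Given the structures, the kind of step and a remark on the starting form, and no number, the forecaster read the metal as an electron-poor rhodium cation and judged that the atoms needed little reorganisation. It sent H5 to the terminal carbon C3 and slid Rh5 onto C6, the carbon bearing the naphthyl ring, favouring that direction as the one that gives a benzylic alkyl. It took hydride migration at such a cation to be easy, reasoning that the metal held the alkene mainly by accepting electrons from it, which polarised the alkene and made C3 receptive to hydride, while the phosphine and the remaining hydride loosened the bonds involved. The naphthyl group crowded C6 somewhat, it reasoned, yet the small methyl groups on phosphorus left room, and it settled on a low barrier. It weighed a new carbon-hydrogen bond and a new rhodium-carbon bond against the lost rhodium-hydrogen bond and alkene pi bond, counted the site opened on the metal as a penalty in the gas phase, partly repaid by a contact from the naphthyl ring or an agostic contact from the new methyl group, and called the net result moderately downhill. It placed the saddle point early to middling, with Rh5-H5 stretched only part of the way.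

With the board set, we leave the forecast standing and turn to the calculation. OrbMol v2 imitates ωB97M-V/def2-TZVPD, and a small network taught at that level on like steps corrected the electronic energies. One caution stays beside the numbers: zero-point energy is left out of the electronic energies, while a hydrogen moves in this step. Gas-phase electronic energy is meant, counted from the starting form. We read an activation barrier of 2.4 kcal/mol and 6.3 kcal/mol for the reverse step. The path began from a single starting conformer. The forecast of 6.0 kcal/mol for the barrier came out 3.6 kcal/mol too high. Counted from the start, the final form is 3.9 kcal/mol lower. The guess of -9.0 kcal/mol for the end minus the start was 5.1 kcal/mol too low. One barrier of the step, forward or back, is near the error of the method.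

Now we watch the atoms move, point by point. At the top of the barrier Rh5-H5 comes to 1.61 Å; it is 1.58 Å in the starting form and 1.84 Å in the final form. On Rh5-H5 at the saddle point the forecaster named 1.70 Å, which is 0.09 Å too long. Rh5-C3 is 2.25 Å at the top of the barrier, against 2.27 Å in the starting form and 2.32 Å in the final form. At the top of the barrier C6-C3 comes to 1.42 Å; it is 1.38 Å in the starting form and 1.49 Å in the final form, and Rh5-C6 goes from 2.19 Å at the top of the barrier to 2.09 Å in the final form. On the chelate, in the starting form Rh5-P2 is 2.25 Å, at the top of the barrier 2.29 Å, in the final form 2.34 Å, and Rh5-P4 runs from 2.38 Å through 2.34 Å at the top of the barrier to 2.25 Å. C3-H5 is 1.18 Å in the final form. The drawing omits it, but at the end H5 and C3 are still held by Rh5, an agostic contact. No length is given for C3-H5 at the saddle, where the method is less sure. One arrangement of the ligands was computed. Just this one step of the cycle was calculated.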